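The forecaster saw the structures of the reactants and the product, the bonds that change, the level and the medium; it saw no number of the calculation. Partner A is `[CH2:4]=[S+:5][O-:2]`, which bears O2, C4 and S5, and partner B is `[CH2:1]=[CH:6]C(=O)OC`, which bears C1 and C6. In partner A, C4 is double-bonded to the positively charged S5, and S5 carries the negatively charged O2. In partner B, C1 and C6 share a double bond, and the ester group stands on C6. Two bonds form, C4-C1 and O2-C6, and the drawn product is a ring of five atoms: C6, O2, S5, C4 and C1. C4-S5 drops to a single bond, and C1-C6 drops to a single bond.

The forecaster reasoned that C4 would carry the largest share of the nucleophilic character of partner A. The forecaster reasoned that the ester group would polarize partner B and make C1 the electrophilic site. It reasoned that O2 would be the less nucleophilic end. The forecaster thought that conjugation with the ester group would stabilize C6 once charge built on it. C4-C1 should therefore run ahead, and O2-C6 should trail. The forecaster expected a partly formed C4-C1 and a long O2-C6 at the transition state. With that long O2-C6 and that partial C4-C1, the transition state should sit on the early side of the path. The forecaster reasoned that a reactive partner A and an activated partner B should keep down the barrier above their complex.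

The optimised structure has C4-C1 at 2.06 Å at the transition state, set against C4-C1 at 1.54 Å at the product end of the path. The blind forecast of 2.20 Å for C4-C1 at the transition state is 0.14 Å longer than the calculated value and counts as a hit. The second new bond appears with O2-C6 at 2.37 Å, set against O2-C6 at 1.41 Å at the product end of the path. The blind forecast of 2.55 Å for O2-C6 at the transition state is 0.18 Å longer than the calculated value. The saddle point has a single imaginary frequency of 418i cm-1. Of the stretching of the two forming bonds in the imaginary mode, C4-C1 makes up 84%.

Electron sharing gives a second measure of these bonds, and bond orders are Wiberg bond orders in the IAO basis and charges are IAO charges, at B3LYP-D3(BJ)/def2-SVP. The new bonds show a C4-C1 bond order of 0.47 at the transition state and an O2-C6 bond order of 0.25. The frameworks of the partners carry a C4-S5 bond order of 1.31, a C1-C6 bond order of 1.48 and an S5-O2 bond order of 1.20. C4-C1 has made 46% of its change in bond order, and O2-C6 has made 25% of its change in bond order. The two forming bonds have made 36% of their change in bond order on average. On the position of the saddle point along the path, the blind forecast that the transition state would be early holds: the transition state is early. Along the path the bonds change in one stage, and along the path C4-C1 changes before O2-C6.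

The frontier orbitals offer two possible pairings. The gap from the HOMO of partner A to the LUMO of partner B at B3LYP-D3(BJ)/def2-SVP, 5.8 eV, is larger than the gap from the HOMO of partner B to the LUMO of partner A at B3LYP-D3(BJ)/def2-SVP, 5.3 eV.

Energies come next, and energies are given in electronic energy at ωB97M-V/def2-TZVP//B3LYP-D3(BJ)/def2-SVP in the gas phase, unless something else is named, and a barrier is counted from the complex of the two partners. The transition state computed for this step is the exo one. Bending the partners into their saddle-point shapes has a price: the electronic distortion energy of partner B at B3LYP-D3(BJ)/def2-SVP in the gas phase, 7.9 kcal/mol, is smaller than that of partner A, 12.6 kcal/mol. Against that price stands an electronic interaction energy of -15.6 kcal/mol between the two distorted partners at the transition state at B3LYP-D3(BJ)/def2-SVP in the gas phase. The step as a whole has a reaction energy in electronic energy between the minima at the two ends of the path at ωB97M-V/def2-TZVP//B3LYP-D3(BJ)/def2-SVP in the gas phase that comes to -28.3 kcal/mol.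

The climb from the complex remains. On the geometries optimised at B3LYP-D3(BJ)/def2-SVP, the saddle point's and those of the minima on both sides, the barrier in electronic energy above the complex of the two partners in the gas phase comes to 14.6 kcal/mol at B3LYP-D3(BJ)/def2-SVP, 18.9 kcal/mol at B3LYP-D3(BJ)/def2-TZVP, 18.1 kcal/mol at M06-2X/6-311+G(d,p), 22.1 kcal/mol at M06-2X/def2-TZVP and 22.8 kcal/mol at ωB97M-V/def2-TZVP. The blind forecast of 13.0 kcal/mol for the barrier in electronic energy above the complex of the two partners at ωB97M-V/def2-TZVP//B3LYP-D3(BJ)/def2-SVP in the gas phase lies 9.8 kcal/mol under the calculated value.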